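How high is the barrier of the step below at each level of theory on the same geometries, and how far does each level stand from the level at which those geometries were found?

In the labelled reactant `C[c:2]1[n:3][n:4][n:8](-c2ccncc2)[n:6]1`, a methyl group sits on C2 and a pyridine ring, joined through the carbon opposite its own nitrogen, sits on N8. The five-membered ring runs from C2 through N3, N4, N8 and N6 back to C2, so the methyl-bearing carbon has N3 and N6 as neighbours, and the ring-bearing nitrogen has N4 and N6. The step as drawn is `C[c:2]1[n:3][n:4][n:8](-c2ccncc2)[n:6]1>>C[C:2]#[N+:6][N-:8]c1ccncc1.[N:3]#[N:4]`. As drawn, from left to right, this step is a loss of dinitrogen from a 2,5-disubstituted tetrazole to a nitrile imine. Two bonds break, C2-N3 and N8-N4, and the five-membered ring is gone. N3 and N4, now joined by a triple bond, leave as a molecule of their own. In the other product, C2 still carries the methyl group and is drawn with a triple bond to N6. N6 bears a formal positive charge, and N8, still holding the pyridine ring, bears a formal negative charge.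

The saddle point and the minima on both sides were optimised at B3LYP-D3(BJ)/def2-SVP, and every other level here is a single point on those geometries. What is the barrier at the level of the geometry? What does each other level give? And how far does each stand from the geometry's own level?

To begin with the convention, what follows is electronic energy at B3LYP-D3(BJ)/def2-SVP in the gas phase wherever nothing else is named, with each barrier counted from the minimum at the reactant end of the path. The calculation finds a barrier in electronic energy above the minimum at the reactant end of the path at B3LYP-D3(BJ)/def2-SVP in the gas phase that comes to 37.4 kcal/mol.

Two of the other levels share one basis set and come next. One of them has a barrier in electronic energy above the minimum at the reactant end of the path at B3LYP/6-31G(d)//B3LYP-D3(BJ)/def2-SVP in the gas phase that comes to 36.8 kcal/mol. Its partner has a barrier in electronic energy above the minimum at the reactant end of the path at B3LYP-D3(BJ)/6-31G(d)//B3LYP-D3(BJ)/def2-SVP in the gas phase that comes to 37.0 kcal/mol. Three levels share a second basis set. The opening level of these three yields a barrier in electronic energy above the minimum at the reactant end of the path at B3LYP-D3(BJ)/def2-TZVP//B3LYP-D3(BJ)/def2-SVP in the gas phase that comes to 34.2 kcal/mol. Then comes a barrier in electronic energy above the minimum at the reactant end of the path at M06-2X/def2-TZVP//B3LYP-D3(BJ)/def2-SVP in the gas phase that comes to 43.6 kcal/mol. The third of the group brings a barrier in electronic energy above the minimum at the reactant end of the path at PBE0-D3(BJ)/def2-TZVP//B3LYP-D3(BJ)/def2-SVP in the gas phase that comes to 43.6 kcal/mol.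

Now the reaction energies, in the same order. The list opens with a reaction energy in electronic energy between the minima at the two ends of the path at B3LYP-D3(BJ)/def2-SVP in the gas phase that comes to 16.0 kcal/mol. The pair sharing the first basis set has a reaction energy in electronic energy between the minima at the two ends of the path at B3LYP/6-31G(d)//B3LYP-D3(BJ)/def2-SVP in the gas phase that comes to 17.1 kcal/mol. Its partner has a reaction energy in electronic energy between the minima at the two ends of the path at B3LYP-D3(BJ)/6-31G(d)//B3LYP-D3(BJ)/def2-SVP in the gas phase that comes to 17.9 kcal/mol. In the second basis set stands a reaction energy in electronic energy between the minima at the two ends of the path at B3LYP-D3(BJ)/def2-TZVP//B3LYP-D3(BJ)/def2-SVP in the gas phase that comes to 10.5 kcal/mol. Beside it stands a reaction energy in electronic energy between the minima at the two ends of the path at M06-2X/def2-TZVP//B3LYP-D3(BJ)/def2-SVP in the gas phase that comes to 13.2 kcal/mol. The group closes with a reaction energy in electronic energy between the minima at the two ends of the path at PBE0-D3(BJ)/def2-TZVP//B3LYP-D3(BJ)/def2-SVP in the gas phase that comes to 22.2 kcal/mol.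

That leaves the shifts of the barrier, level by level, in the same order once more. For the opening level of the first pair, set against B3LYP-D3(BJ)/def2-SVP, B3LYP/6-31G(d)//B3LYP-D3(BJ)/def2-SVP moves the barrier, counted from the minimum at the reactant end of the path, by 0.6 kcal/mol, which counts as about the same, both in electronic energy in the gas phase. For its partner, set against B3LYP-D3(BJ)/def2-SVP, B3LYP-D3(BJ)/6-31G(d)//B3LYP-D3(BJ)/def2-SVP moves the barrier, counted from the minimum at the reactant end of the path, by 0.4 kcal/mol, which counts as about the same, both in electronic energy in the gas phase. Within the second basis set, set against B3LYP-D3(BJ)/def2-SVP, B3LYP-D3(BJ)/def2-TZVP//B3LYP-D3(BJ)/def2-SVP lowers the barrier, counted from the minimum at the reactant end of the path, by 3.2 kcal/mol, both in electronic energy in the gas phase. For the next level of that group, set against B3LYP-D3(BJ)/def2-SVP, M06-2X/def2-TZVP//B3LYP-D3(BJ)/def2-SVP raises the barrier, counted from the minimum at the reactant end of the path, by 6.1 kcal/mol, both in electronic energy in the gas phase. And for the third, set against B3LYP-D3(BJ)/def2-SVP, PBE0-D3(BJ)/def2-TZVP//B3LYP-D3(BJ)/def2-SVP raises the barrier, counted from the minimum at the reactant end of the path, by 6.2 kcal/mol, both in electronic energy in the gas phase.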